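Let us put the reaction on the board: `CC1C[CH:4](C)[CH:3]1[OH:9].[NH:6]=[CH2:2]>>CC(C[CH:4](C)[CH2:2][NH2:6])[CH:3]=[O:9]`.

The forecaster pictured at once a concerted fragmentation of the ring, with six atoms in one cyclic array.

Let us read the drawing with care. Partner A is `CC1C[CH:4](C)[CH:3]1[OH:9]`, which bears H9, C3, C4 and O9, and partner B is `[CH2:2]=[NH:6]`, which bears C2 and N6. The ring of partner A has four carbons, C3 carries the hydroxyl group, and C4 carries a methyl group. In partner B, C2 is doubly bonded to N6. Across the reaction C4-C3 breaks, the new bond C4-C2 forms, O9-H9 breaks and the new bond N6-H9 forms. C3-O9 rises to a double bond and C2-N6 drops to a single bond.

The forecaster reasoned that opening the four-membered ring would lower the barrier relative to an open-chain alcohol. It reasoned that C2 should be a strong acceptor and that N6 should take the proton readily. The forecaster argued that the new carbonyl group would add a further driving force. The forecaster concluded that a neutral fragmentation would still have to pay for swinging the hydrogen across and breaking a sigma bond. It expected C4-C3 to be stretched beyond a normal single bond without being severed. It also expected H9 to stand between O9 and N6. The forecaster concluded that all the bond changes would be partly advanced, and that the saddle point would be central.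

Now we turn to the calculation. Throughout, energies are given in electronic energy at M06-2X/def2-TZVP//B3LYP-D3(BJ)/def2-SVP in the gas phase, unless something else is named, and a barrier is counted from the separated molecules. What does the climb come to? Keeping the structures of the saddle point and of the minima on both sides as B3LYP-D3(BJ)/def2-SVP gave them, the barrier in electronic energy above the separated molecules in the gas phase is 31.8 kcal/mol at B3LYP-D3(BJ)/def2-SVP, 43.7 kcal/mol at ωB97M-V/def2-TZVP and 42.2 kcal/mol at M06-2X/def2-TZVP. The blind forecast of 32.0 kcal/mol for the barrier in electronic energy above the separated molecules at M06-2X/def2-TZVP//B3LYP-D3(BJ)/def2-SVP in the gas phase was 10.2 kcal/mol too low.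

What does reaching the saddle point ask of each partner? The electronic distortion energy of partner A at B3LYP-D3(BJ)/def2-SVP in the gas phase, 78.4 kcal/mol, is larger than that of partner B, 3.8 kcal/mol. Against that cost stands an electronic interaction energy of -50.3 kcal/mol between the two distorted partners at the transition state at B3LYP-D3(BJ)/def2-SVP in the gas phase. On the orbital side, the gap from the HOMO of partner B to the LUMO of partner A at B3LYP-D3(BJ)/def2-SVP, 8.3 eV, is larger than the gap from the HOMO of partner A to the LUMO of partner B at B3LYP-D3(BJ)/def2-SVP, 6.5 eV.

The optimised structure has a single imaginary frequency of 765i cm-1. O9-H9 makes up 59% of the stretching of the four forming and breaking bonds in the imaginary mode, and N6-H9 makes up 32% of the stretching of the four forming and breaking bonds in the imaginary mode. C4-C3 makes up 7% of the stretching of the four forming and breaking bonds in the imaginary mode, and C4-C2 makes up 1% of the stretching of the four forming and breaking bonds in the imaginary mode.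

Let us walk through the geometry. For the new carbon-carbon bond we have a C4-C2 distance of 2.53 Å at the transition state and then a C4-C2 distance of 1.55 Å at the product end of the path. For the ring bond we have a C4-C3 distance of 1.57 Å at the reactant end of the path and then a C4-C3 distance of 2.10 Å at the transition state. The forecast of 2.10 Å for C4-C3 was exactly right, which counts as a hit.

On the route of the hydrogen, the oxygen side gives an O9-H9 distance of 0.98 Å at the reactant end of the path and then an O9-H9 distance of 1.34 Å at the transition state. The nitrogen side gives an N6-H9 distance of 1.02 Å at the product end of the path and, at the saddle point, an N6-H9 distance of 1.16 Å at the transition state. The forecast of 1.30 Å for N6-H9 was 0.14 Å too long.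

How far has each bond come? We need a yardstick: the bond orders are of Wiberg's kind, in the IAO basis and the charges are IAO charges, at B3LYP-D3(BJ)/def2-SVP. Around the carbons the saddle point shows C4-C2 with a bond order of 0.24 at the transition state and C4-C3 with a bond order of 0.51. Around the hydrogen it shows N6-H9 with a bond order of 0.58 and O9-H9 with a bond order of 0.30. C4-C2 has covered 25% of the way to its product bond order, and C4-C3 has covered 46% of the way to its product bond order. N6-H9 has covered 59% of the way to its product bond order, and O9-H9 has covered 62% of the way to its product bond order. Along the path the bonds change in one stage, with a synchronicity of 0.83 at the transition state. On average the four forming and breaking bonds stand at 48% of their change in bond order at the transition state. The blind forecast that the transition state would be central holds: the saddle point is central.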